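Take the ring of atoms in which the bonds change, and read it from the reaction as drawn, `CC(=O)/[CH:9]=[N+:6](/C)[O-:7].C[Se][CH:3]=[CH2:8]>>C[Se][C@@H:3]1[C@@H:9](C(C)=O)[N:6](C)[O:7][CH2:8]1`: at the saddle point the five reacting atoms are C9, N6, O7, C8 and C3. The step drawn here, read from left to right, is a 1,3-dipolar cycloaddition of a nitrone to an alkene. What is the molecule on the left? It is the nitrone: C9 is double-bonded to N6, N6 carries a methyl group and the positive charge, and O7, bonded to N6, carries the negative charge. C9 bears one hydrogen and an acetyl group. And its partner? You have an alkene with the double bond C3-C8: C3 bears one hydrogen and the methylseleno group, and C8 is a methylene end. Which bonds change? Two bonds form, C9-C3 and O7-C8. C9-N6 drops to a single bond, and so does C3-C8. What is new in the product? It holds one new ring, in which N6 and O7 carry no charge, C9 keeps the acetyl group and C3 the methylseleno group. In this class two molecules meet at the saddle point; level, geometries and harmonic frequencies: B3LYP-D3(BJ)/def2-SVP, gas phase; both barriers count from the separated molecules. The energy that vibrations keep at absolute zero, the zero-point energy, differs between starting point and saddle point: that difference is added to the electronic barrier. With zero-point energy the barrier of this step reads 10.8 kcal/mol, in electronic energy 9.6 kcal/mol: they differ by the correction, +1.2 kcal/mol. 319 steps of the class are counted: their median correction is +1.6 kcal/mol, and four of five run from +1.2 kcal/mol to +1.9 kcal/mol; this step's correction lies at the lower end of that range. On a further step of the class add 1.6 kcal/mol to the electronic barrier and keep a margin of 0.4 kcal/mol: that held in at least four of five counted steps. On this step the rule predicts 11.2 kcal/mol, the calculation finds 10.8 kcal/mol, 0.4 kcal/mol away, inside the margin.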